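`O=[C:9]=[CH:7]Br.CC(C)[CH:4]=[O:1]`

Let us begin with the bonds, here on the board. C7-C4 forms, and C9-O1 forms. C7-C9 drops to a single bond, and C4-O1 drops to a single bond. We have `O=[C:9]=[CH:7]Br` on the left, where C7 carries the bromine and C9 carries the oxygen that stays in the product as the carbonyl oxygen. Beside it stands `CC(C)[CH:4]=[O:1]`, where C4 carries the isopropyl group and O1 is the aldehyde oxygen. The product, `CC(C)[C@@H]1OC(=O)[C@@H]1Br`, is drawn with a four-membered ring. Everything in this step passes through one saddle point, and that is the point we want to talk about this morning.

So what do we mean when we say "the barrier" of this step? How high is it? Is it one number or several? And what happens to that number as we move from one kind of energy to the next?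

We need a convention on the board: unless something else is named, an energy here is an electronic energy at ωB97M-V/def2-TZVP on geometries from B3LYP-D3(BJ)/def2-SVP in the gas phase, and a barrier is counted from the separated molecules. For this step the calculation finds a 24.4 kcal/mol barrier in electronic energy above the separated molecules at ωB97M-V/def2-TZVP//B3LYP-D3(BJ)/def2-SVP in the gas phase.

That is the bare electronic energy, so let us take the next kind. With zero-point energy included, we write down a 26.2 kcal/mol barrier in electronic energy with zero-point energy above the separated molecules at ωB97M-V/def2-TZVP//B3LYP-D3(BJ)/def2-SVP in the gas phase. Taken as a correction, going from electronic energy to electronic energy with zero-point energy at B3LYP-D3(BJ)/def2-SVP in the gas phase raises the barrier, counted from the separated molecules, by 1.8 kcal/mol. Then comes the enthalpy, where the saddle point stands at a 25.4 kcal/mol barrier in enthalpy above the separated molecules at ωB97M-V/def2-TZVP//B3LYP-D3(BJ)/def2-SVP in the gas phase.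

Now the free energy. The free energy of activation is the difference in free energy between the transition state and the reactants, the quantity that enters the rate constant in transition state theory. For our saddle point the computed value is a 39.0 kcal/mol barrier in free energy (harmonic, 1 atm) above the separated molecules at ωB97M-V/def2-TZVP//B3LYP-D3(BJ)/def2-SVP in the gas phase. As a correction, going from electronic energy to free energy (harmonic, 1 atm) at B3LYP-D3(BJ)/def2-SVP in the gas phase raises the barrier, counted from the separated molecules, by 14.6 kcal/mol.

What about the low modes? Treating them after Grimme, we arrive at a 39.6 kcal/mol barrier in free energy (low modes after Grimme, 1 atm) above the separated molecules at ωB97M-V/def2-TZVP//B3LYP-D3(BJ)/def2-SVP in the gas phase. Written as a correction, going from electronic energy to free energy (low modes after Grimme, 1 atm) at B3LYP-D3(BJ)/def2-SVP in the gas phase raises the barrier, counted from the separated molecules, by 15.2 kcal/mol.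

One choice is left on our list, the standard state, and we now move from a pressure to a concentration. The harmonic treatment then gives a 37.1 kcal/mol barrier in free energy (harmonic, 1 M) above the separated molecules at ωB97M-V/def2-TZVP//B3LYP-D3(BJ)/def2-SVP in the gas phase. With the Grimme treatment of the low modes, the same saddle point stands at a 37.7 kcal/mol barrier in free energy (low modes after Grimme, 1 M) above the separated molecules at ωB97M-V/def2-TZVP//B3LYP-D3(BJ)/def2-SVP in the gas phase.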